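Two bonds form and one breaks in `CO[C:5]#[CH:6].C1CC1O[BH:8]OC1CC1>>CO/[CH:5]=[CH:6]/[B:8](OC1CC1)OC1CC1`: C6-B8 and C5-H8 are made, and B8-H8 is lost. C6-C5 is drawn triple on the left and double on the right. As drawn, from left to right, this step is a hydroboration of an alkyne by a free monomeric borane, boron and hydrogen adding to one side over four centres. Partner A is `[CH:6]#[C:5]OC`, which bears C5 and C6, and partner B is `[BH:8](OC1CC1)OC1CC1`, which bears H8 and B8. In partner A, C5 carries a methoxy group and C6 carries a terminal hydrogen. In partner B, B8 carries H8 and two cyclopropyloxy groups, each attached through its oxygen. Boron thus ends up on the terminal carbon, and H8 travels from B8 to the carbon with the methoxy group, so four atoms, C5, C6, B8 and H8, take part directly. Several questions are open. How long are the three bonds at the transition state? Does the path pass through an intermediate? Which partner hands electrons to the other?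

The optimised saddle point shows 1.72 Å for C6-B8 and 1.76 Å for C5-H8 and 1.29 Å for B8-H8 at the transition state. As a reference, B8-H8 starts with a B8-H8 distance of 1.21 Å at the reactant end of the path. The two new bonds settle at a C6-B8 distance of 1.55 Å at the product end of the path and a C5-H8 distance of 1.10 Å. By bond order is meant the Wiberg bond order in the IAO basis, by charge the IAO charge, at B3LYP-D3(BJ)/def2-SVP. How far has each bond come at the saddle point? C6-B8 stands at 61% of its change in bond order at the transition state, and C5-H8 stands at 18% of its change in bond order. B8-H8 stands at 27% of its change in bond order. And what of the carbon-carbon link? It stands at a C6-C5 bond order of 2.09. Along the path C5-H8 lags behind C6-B8, and along the path C6-B8 changes before B8-H8. The transition state is early, and the path runs in one stage. Which atoms carry the motion across the saddle point? The mode has a single imaginary frequency of 620i cm-1, and of the stretching of the three forming and breaking bonds in the imaginary mode, C5-H8 makes up 90%. As for the flow of electrons, partner A has given up 0.27 e of charge at the transition state, and partner B has taken up 0.27 e of charge at the transition state.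

Now the energetics. Barriers are counted from the complex of the two partners; unless something else is named they are given in electronic energy, in the gas phase, at PBE0-D3(BJ)/def2-TZVP//B3LYP-D3(BJ)/def2-SVP. The step has to pass a barrier of 24.7 kcal/mol in electronic energy above the complex of the two partners at PBE0-D3(BJ)/def2-TZVP//B3LYP-D3(BJ)/def2-SVP in the gas phase. What does it cost to bend each partner into shape? The electronic distortion energy of partner A at B3LYP-D3(BJ)/def2-SVP in the gas phase, 12.5 kcal/mol, is smaller than that of partner B, 35.2 kcal/mol. Against this cost stands an electronic interaction energy of -26.2 kcal/mol between the two distorted partners at the transition state at B3LYP-D3(BJ)/def2-SVP in the gas phase. Where does the step end? The path closes with a reaction energy of -56.3 kcal/mol in electronic energy between the minima at the two ends of the path at PBE0-D3(BJ)/def2-TZVP//B3LYP-D3(BJ)/def2-SVP in the gas phase.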